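The bonds to be made in `O=[C:7]=[CH2:8].FC=[C:2]=[O:1]>>O=[C:7]1[CH2:8]/[C:2](=C\F)[O:1]1` are C8-C2 and C7-O1. The step drawn here, read from left to right, is a [2+2] cycloaddition of two ketenes to a 4-alkylidene beta-lactone (the diketene type). The first molecule, `[CH2:8]=[C:7]=O`, is the parent ketene: C7 is the central carbon of a cumulated pair of double bonds, one to an unlabelled oxygen and one to C8, and C8 is a methylene end with two hydrogens. The second molecule, `[O:1]=[C:2]=CF`, is fluoroketene: C2 is its central carbon, with one double bond to O1 and another to an unlabelled carbon that bears a fluorine atom and a hydrogen. Both molecules are neutral, and neither C7 nor C2 carries a hydrogen. Each ketene reacts through a different double bond. In the parent ketene it is the carbon-carbon one: C8-C7 drops to a single bond, while the double bond from C7 to its unlabelled oxygen stays as drawn. In fluoroketene it is the carbon-oxygen one: C2-O1 drops to a single bond, while the double bond from C2 to the fluorine-bearing carbon stays as drawn. No bond breaks outright. The fluorine stands on the carbon next to C2, outside the four labelled atoms. In the product, `O=[C:7]1[CH2:8]/[C:2](=C\F)[O:1]1`, the new bonds C8-C2 and C7-O1 close a four-membered ring of C7, C8, C2 and O1, in which C7 bears an exocyclic carbonyl oxygen and C2 an exocyclic fluoromethylidene group. Geometries from B3LYP-D3(BJ)/def2-SVP; on them electronic energies in the gas phase, barriers from the separated molecules. -0.4 kcal/mol: by so much this step's barrier moves from M06-2X/def2-TZVP, 11.0 kcal/mol, to ωB97M-V/def2-TZVP, 10.6 kcal/mol. Among the 266 steps of its class computed alike the median move is -0.9 kcal/mol; between -1.8 kcal/mol and -0.3 kcal/mol lie eight of ten: this step lies inside that span. A next step of this class computed alike: its barrier at M06-2X/def2-TZVP plus the class's median, give or take 0.9 kcal/mol, is what to expect at ωB97M-V/def2-TZVP: it held in eight of ten or more of these steps. This step's own sum, 10.1 kcal/mol, misses its barrier at ωB97M-V/def2-TZVP by 0.5 kcal/mol: within the allowance.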